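A: What stays the same is the frame: a four-membered ring of three carbons and one oxygen, with a trifluoromethyl group on the ring carbon that carries both the oxygen and the double bond. Here are the two reactions, with the reacting atoms numbered alike: `C[Si](C)(C)[C@H:7]1[CH:2]=[C:8](C(F)(F)F)[O:3]1>>C[Si](C)(C)/[CH:7]=[CH:2]/[C:8](C(F)(F)F)=[O:3]` and `COc1cccc([C@H:7]2[CH:2]=[C:8](C(F)(F)F)[O:3]2)c1>>COc1cccc(/[CH:7]=[CH:2]/[C:8](C(F)(F)F)=[O:3])c1`.

B: Read them for me. Which atoms do what?

A: The ring is C7, C2, C8 and O3, and the trifluoromethyl group stands on C8. O3-C7 breaks, and the ring opens to a chain with a ketone at the trifluoromethyl end. In the drawn product, C2-C7 rises to a double bond, C8-C2 drops to a single bond and O3-C8 rises to a double bond.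

B: Then what differs?

A: One group, the one on C7: trimethylsilyl in one member, 3-methoxyphenyl in the other. The first joins C7 through silicon, the second through a ring carbon.

B: Where does that put the change relative to the bonds in play?

A: Directly on a reacting atom. C7 loses its bond to O3 and ends up in the new double bond to C2.

B: Three things are open, then. Does swapping the group touch the barrier, and by how much? Does the breaking bond stand at a different point in the transition state? Does C7 carry a different charge there?

A: Barrier first. What follows is electronic energy at ωB97M-V/def2-TZVP on geometries from B3LYP-D3(BJ)/def2-SVP in the gas phase wherever nothing else is named, with each barrier counted from the reactant at its lowest located minimum. For this pair, from the trimethylsilyl member to the 3-methoxyphenyl member the barrier in electronic energy above the reactant at its lowest located minimum at ωB97M-V/def2-TZVP//B3LYP-D3(BJ)/def2-SVP in the gas phase goes down by 8.7 kcal/mol, from 28.3 kcal/mol to 19.6 kcal/mol.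

B: Now the transition states. Start with O3-C7, the bond drawn as breaking, on the atom that carries the group. How far has it gone in each member, and what about O3 at its other end?

A: By bond order is meant the Wiberg bond order in the IAO basis, by charge the IAO charge, at B3LYP-D3(BJ)/def2-SVP. As for position along the path, the transition state is central in both members. In the calculation, the two members are about the same in the share of its change in bond order that O3-C7 has made and the charge on O3, all at the transition state.

B: And C7 itself, the atom that bears the change?

A: At that atom, the charge on C7 at the transition state of the trimethylsilyl member, -0.16 e, is more negative than that at the transition state of the 3-methoxyphenyl member, 0.09 e.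

B: Where does each step end, once the chain is open?

A: At the end of the path, the reaction energy in electronic energy between the separate, relaxed molecules of the two sides at ωB97M-V/def2-TZVP//B3LYP-D3(BJ)/def2-SVP in the gas phase for the trimethylsilyl member, -25.1 kcal/mol, is higher than that for the 3-methoxyphenyl member, -27.0 kcal/mol.

B: One more look. How does the barrier comparison read on the level used for the geometries?

A: There, the barrier in electronic energy above the reactant at its lowest located minimum at B3LYP-D3(BJ)/def2-SVP in the gas phase for the trimethylsilyl member, 25.5 kcal/mol, is higher than that for the 3-methoxyphenyl member, 15.4 kcal/mol.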